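A: Start at the reactant end of the path, with every bond still as drawn: `C[C@:4](C1OCCO1)([CH2:3][CH:9]=[CH2:5])[CH:7]=[CH2:6]`. C4 is a quaternary carbon. It bears a methyl group, a dioxolane ring of five atoms, the vinyl group made of C7 and C6, and the allyl chain that runs from C3 through C9 to C5.

B: And the product?

A: `C/[C:4](C1OCCO1)=[CH:7]\[CH2:6][CH2:5][CH:9]=[CH2:3]`. Reading one drawing against the other, C5-C6 forms and C3-C4 breaks. C9-C3 rises to a double bond, and C4-C7 rises to a double bond. C5-C9 drops to a single bond, and C7-C6 drops to a single bond.

B: Six bonds then, all among C3, C4, C7, C6, C5 and C9. What do those atoms look like at the saddle point?

A: In the optimised transition state the reacting atoms form a ring of six atoms, and its shape is a boat.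

B: Then my questions. Where on the path does the transition state lie? How do C3-C4 and C5-C6 stand there relative to each other? Is there any stop on the way? And how high is the barrier?

A: Two conventions come in here. On how bonds are gauged, the bond orders are of Wiberg's kind, in the IAO basis. On energies, barriers are counted from the minimum at the reactant end of the path; unless something else is named they are given in electronic energy, in the gas phase, at B3LYP-D3(BJ)/def2-SVP.

B: Good. Take me to a point near the top and look at the two sigma bonds, the one between the alkene ends and the one at the quaternary carbon.

A: According to the calculation, at 49% of the stretch of the path in which the bonds change the electronic energy at B3LYP-D3(BJ)/def2-SVP in the gas phase is 38.2 kcal/mol above the minimum at the reactant end of the path, with C5-C6 at 2.31 Å (bond order 0.33), C3-C4 at 2.27 Å (0.37).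

B: Where is the saddle point itself?

A: Computed, the transition state lies at 51% of the stretch of the path in which the bonds change. As a description of it, judged by how far the bond changes have come, the transition state is central.

B: And the two bonds at that place?

A: There, at the transition state, C3-C4 is further along than C5-C6. Each bond also has its own marker along the way: C3-C4 is half changed at 42% of the stretch of the path in which the bonds change, while C5-C6 is half changed at 60% of that stretch.

B: Does the path pause anywhere?

A: On that, the path has a single stage.

B: Now the height.

A: The path itself has a barrier in electronic energy above the minimum at the reactant end of the path at B3LYP-D3(BJ)/def2-SVP in the gas phase that comes to 38.3 kcal/mol. A single-point energy on the same geometries yields a barrier in electronic energy above the minimum at the reactant end of the path at ωB97M-V/def2-TZVP//B3LYP-D3(BJ)/def2-SVP in the gas phase that comes to 46.7 kcal/mol.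

B: Finish at the product end. What is there to see at C5-C6 and at C3-C4 once the bond changes are at their close?

A: At that end of the stretch, at 99% of the stretch of the path in which the bonds change the electronic energy at B3LYP-D3(BJ)/def2-SVP in the gas phase is 16.4 kcal/mol above the minimum at the reactant end of the path, with C5-C6 at 1.68 Å (bond order 0.90), C3-C4 at 2.67 Å (0.03).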